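`CC(C)[C@H:4](C(F)F)[C:7](=O)[CH:8]=[N+:9]=[N-:3]>>CC(C)[C@H:4](C(F)F)[CH:8]=[C:7]=O.[N:9]#[N:3]`

`COC(=O)C[C@H:4](C(C)C)[C:7](=O)[CH:8]=[N+:9]=[N-:3]>>COC(=O)C[C@H:4](C(C)C)[CH:8]=[C:7]=O.[N:9]#[N:3]`

The two reactions shown share their class: either one, taken from left to right as drawn, is a Wolff rearrangement.

One thing separates the two starting diazo ketones: C4 carries a difluoromethyl group in the difluoromethyl member and a (methoxycarbonyl)methyl group in the (methoxycarbonyl)methyl member. On the left-hand side of each reaction stands that single molecule, with the carbonyl carbon C7 joined to C4 and to C8, and the diazo unit C8, N9 and N3 at the end of the chain. On the right-hand side stand two molecules, a ketene and dinitrogen. The bond changes are the same in both members. C4-C8 is a new bond, present on the right-hand side alone. C4-C7 breaks, and C8-N9 breaks as well, which leaves N9 and N3 as the dinitrogen molecule. C7-C8 rises to a double bond, and this is the carbon-carbon double bond of the ketene. N9-N3, drawn double on the left, is a triple bond on the right. The changed group sits on C4 on both sides, directly on an atom whose bonds change.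

Both reaction energies are defined alike: the difference between the separate, relaxed molecules of the two sides, with the left-hand side subtracted; the same structures, those optimised at B3LYP-D3(BJ)/def2-SVP, are used at both levels; lower means more negative or less positive, and a lower member is named only where the two differ by more than 1.0 kcal/mol; only the level changes; the reaction energies stay electronic and in the gas phase.

At B3LYP/def2-SVP, -25.1 kcal/mol is computed as the reaction energy of the difluoromethyl member, -23.9 kcal/mol as that of the (methoxycarbonyl)methyl member; the two differ by 1.2 kcal/mol, with the difluoromethyl member the lower.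

At B3LYP-D3(BJ)/def2-SVP the difluoromethyl member shows a reaction energy of -21.6 kcal/mol, the (methoxycarbonyl)methyl member one of -20.3 kcal/mol, so that the difluoromethyl member lies 1.3 kcal/mol lower.

The difference, the (methoxycarbonyl)methyl member's reaction energy less the difluoromethyl member's, is itself a reaction energy: that of a formal exchange, the (methoxycarbonyl)methyl member's reaction run forwards and the difluoromethyl member's run backwards.

Between B3LYP/def2-SVP and B3LYP-D3(BJ)/def2-SVP the shifts in reaction energy are +3.5 kcal/mol for the difluoromethyl member, +3.6 kcal/mol for the (methoxycarbonyl)methyl member; the difference reads +1.2 kcal/mol at B3LYP/def2-SVP and +1.3 kcal/mol at B3LYP-D3(BJ)/def2-SVP and so changes by 0.1 kcal/mol.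

The count for this class covers 135 pairs built from 108 reactions: 0.5 kcal/mol is the median size of a difference's change, 2.8 kcal/mol that of a reaction energy's shift; in eight pairs out of ten the change is 0.9 kcal/mol or less; a lower member can be named at B3LYP/def2-SVP in 73 pairs: at B3LYP-D3(BJ)/def2-SVP the same member is lower in 49, the other in none, and the call is too close in 24; the pairs counted for the class include this pair.

Given a further pair from this class, take the difference at B3LYP-D3(BJ)/def2-SVP to be its value at B3LYP/def2-SVP: within 0.9 kcal/mol of that value eight times out of ten; in 49 of the 73 ranked pairs the lower member stays the same; one reaction energy alone shifts by 2.8 kcal/mol in the median, at least double the 0.5 kcal/mol of a difference; the accuracy of either level is not what these counts test.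

This pair: a change of 0.1 kcal/mol in the difference, within the 0.9 kcal/mol that covers eight pairs in ten; the difluoromethyl member stays the lower member, at B3LYP/def2-SVP and at B3LYP-D3(BJ)/def2-SVP.

How often such an estimate holds was counted on some computed cases of the class; for further cases it may hold less often.

With the geometries unchanged, a better level, ωB97M-V/def2-TZVP, gives reaction energies of -33.1 kcal/mol for the difluoromethyl member and -31.8 kcal/mol for the (methoxycarbonyl)methyl member.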